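`C=C[C:7]#[N+:4][O-:2].CC[C:6](C)=[S:5]`

A vinyl group sits on C7 of the nitrile oxide `C=C[C:7]#[N+:4][O-:2]`, and its inner carbon is the one atom next to C7 outside the chain of C7, N4 and O2. In that chain, C7 is triple-bonded to N4 and N4 is singly bonded to O2; N4 carries the formal positive charge and O2 the formal negative one. The partner is the thioketone `CC[C:6](C)=[S:5]`. Its thiocarbonyl carbon C6 bears a methyl group and an ethyl group, whose methylene stands next to C6, and S5 is double-bonded to C6 and bears no other group. Two new bonds join the molecules in one step: C7-S5 forms between the carbon end of the nitrile oxide and the sulfur, and O2-C6 forms between its oxygen and the thiocarbonyl carbon. In the same step, C7-N4 drops to a double bond and S5-C6 drops to a single bond. The product `C=C[C:7]1=[N:4][O:2][C@:6](C)(CC)[S:5]1` holds a new five-membered ring, in which C6 now bears O2 and S5 beside its two alkyl groups, C7 bears S5 beside the vinyl group, and N4 and O2 carry no formal charge.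

The numbers of 34 reactions of our own computing, each, as drawn, a 1,3-dipolar cycloaddition of a nitrile oxide to a thiocarbonyl group, stand together on a card (a summary in numbers, counted over reactions of one class) of this reaction's class; these reactions all pair a nitrile oxide with thioformaldehyde, a thioaldehyde whose thioformyl group stands on a saturated carbon or an aromatic ring, or a thioketone; each holds 5 to 10 non-hydrogen atoms in all. The level is ωB97M-V/def2-TZVP//B3LYP-D3(BJ)/def2-SVP in the gas phase, the energies are electronic, and a barrier counts from the separated molecules. The barriers on the card centre on a median of 2.5 kcal/mol and, for eight of ten, stay between 0.9 kcal/mol and 5.2 kcal/mol. Estimating each member by the median of all the others gives a mean absolute error of 1.2 kcal/mol, and 79% of the members come out within two kcal/mol. This reaction's own estimate, made without it, is 2.5 kcal/mol. The calculation on this reaction itself puts the barrier at 3.2 kcal/mol. Against the card's middle eight tenths this barrier lies inside the span. At 0.7 kcal/mol too low, the estimate's miss is smaller than the card's mean error of 1.2 kcal/mol. At the saddle point, C7-S5 measures 2.45 Å to 2.55 Å in eight of ten of the card's reactions, 2.49 Å by the card's estimate and 2.49 Å in the calculation; O2-C6 measures 2.28 Å to 2.46 Å in eight of ten of the card's reactions, 2.36 Å by the card's estimate and 2.32 Å in the calculation.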